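`CC(=O)Oc1cc[n:8]cc1.[CH2:6]1[O:4][O:9]1`

The first molecule is a six-membered pyridine ring. Its nitrogen, N8, carries no substituent, and the ring carbon opposite N8 bears an acetoxy group. The second molecule is a three-membered ring of one carbon and two oxygens. Here O4 and O9 are bonded to each other and each of them to C6, which carries two hydrogens and no other group.

Written out, the step is `CC(=O)Oc1cc[n:8]cc1.[CH2:6]1[O:4][O:9]1>>CC(=O)Oc1cc[n+:8]([O-:4])cc1.[CH2:6]=[O:9]`. As drawn, from left to right, this step is an oxidation of a pyridine at nitrogen to its N-oxide by a dioxirane.

The drawing names the changes. N8-O4 forms, and O4-O9 and O4-C6 break, so O4 moves from the ring onto N8. O9-C6 rises to a double bond, and formaldehyde is the second product.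

What would one expect from these structures alone? The forecaster reasoned that N8 would attack O4 with its lone pair. It reasoned that O4 would be handed over as the weak O4-O9 bond broke. It thought the acetoxy group would be only a mild modifier of N8. The forecaster judged the parent dioxirane to be a very eager oxygen donor, and it concluded that the barrier should be low. The forecaster argued that a strongly exothermic step should have an early transition state. It expected O4-O9 to give way first and O4-C6 to break only afterward. That sequence should give a path in two stages through a single transition state.

Now to the calculation itself. Unless something else is named, an energy here is an electronic energy at B3LYP-D3(BJ)/def2-SVP in the gas phase and a barrier is counted from the complex of the two partners. Bond orders are Wiberg bond orders in the IAO basis and charges are IAO charges.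

At O4 three bonds are in play: the point at 1% of the stretch of the path in which the bonds change has an electronic energy at B3LYP-D3(BJ)/def2-SVP in the gas phase of 8.2 kcal/mol above the complex of the two partners, with 2.22 Å for N8-O4 (bond order 0.09), 1.55 Å for O4-O9 (0.88), 1.37 Å for O4-C6 (0.97).

Where does the transition state lie? The transition state comes at 45% of the stretch of the path in which the bonds change. O4 again carries the three bonds to read: the point at 45% of the stretch of the path in which the bonds change has an electronic energy at B3LYP-D3(BJ)/def2-SVP in the gas phase of 16.8 kcal/mol above the complex of the two partners, with 1.77 Å for N8-O4 (bond order 0.52), 1.95 Å for O4-O9 (0.44), 1.45 Å for O4-C6 (0.83).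

How far have those bonds come there? The blind forecast that the transition state would be early holds: early or late is judged here by the bond orders: on average the three forming and breaking bonds have come 37% of their way at the transition state (early under 40%, late over 60%), which makes it early; the place on the way, in per cent of the stretch, is a second measure.

How high is the barrier? The calculation gives a barrier that comes to 25.3 kcal/mol in electronic energy above the complex of the two partners at ωB97M-V/def2-TZVP//B3LYP-D3(BJ)/def2-SVP in the gas phase. Beside it stands a barrier that comes to 16.8 kcal/mol in electronic energy above the complex of the two partners at B3LYP-D3(BJ)/def2-SVP in the gas phase. The blind forecast of 13.0 kcal/mol for the barrier in electronic energy above the complex of the two partners at B3LYP-D3(BJ)/def2-SVP in the gas phase was 3.8 kcal/mol too low.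

Do O4-O9 and O4-C6 give way together, or one after the other? The blind forecast that O4-O9 would change before O4-C6 along the path holds: along the path O4-O9 changes before O4-C6. For the two bonds in that question, O4-O9 is half changed at 41% of the stretch of the path in which the bonds change, and O4-C6 is half changed at 69% of that stretch. For N8-O4, N8-O4 is half changed at 52% of that stretch.

On the shape of the path, the blind forecast that the path would run in two stages does not hold: the path has a single stage.

At 45% of the stretch of the path in which the bonds change, the path is not yet at its end: the energy there lies 52.2 kcal/mol above the minimum at the product end of the path. The whole step carries a reaction energy of -35.4 kcal/mol in electronic energy between the minima at the two ends of the path at B3LYP-D3(BJ)/def2-SVP in the gas phase.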